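Let us put the step on the board: `O=C1C[C@@H]2[C@H](C[C@@H]([C@@H]([C:7](=[CH2:4])C(O)=O)[C@@H]2C=C1C)OC(/C(=C\C)C)=O)C.C[C:1](C)C>>CC1C(=O)C[C@H]2[C@H]([C@H]([C:7](C(=O)O)[CH2:4][C:1](C)(C)C)[C@@H](OC(=O)/C(C)=C\C)C[C@@H]2C)C=1`. We read the groups off the drawing. C4 is a bare methylene carbon, doubly bonded to C7. C7 carries a carboxylic acid group and a ring carbon, and the next ring carbon along bears the ester group. C1 is the central carbon of the tert-butyl radical, with three methyl groups on it. C4-C1 forms, and C4-C7 falls to a single bond. In the product C7 carries the unpaired electron.

The step is an addition of a carbon radical at the methylene end of an alkene that bears a carbonyl group.

What would we expect from these structures alone? The forecaster reasoned that polar charge transfer from the radical to the alkene should lower the barrier. It expected a strongly exothermic step as well. It concluded that both factors would give an early transition state with a long forming bond. The three methyl groups of the radical should work against the approach. The forecaster judged that the large substituent on C7 would interfere only mildly. It reasoned that dispersion would bind the two partners before reaction, and that this binding should add to the barrier. The forecaster expected the forming bond to be slightly longer than for small radicals.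

Now we look at the transition state. The optimised structure has C4-C1 at 2.34 Å at the saddle.

The forecast of 2.32 Å for C4-C1 turned out 0.02 Å too short.

We turn to the alkene bond, where the calculation shows a C4-C7 distance of 1.33 Å at the reactant end of the path, C4-C7 measuring 1.35 Å at the saddle and C4-C7 measuring 1.49 Å at the product end of the path. The new bond shows C4-C1 measuring 1.56 Å at the end of the path.

How high is the climb? The origin of the geometries and energies is a neural network potential, OrbMol v2. The zero is the partners' complex, with gas-phase electronic energy. For the height, the calculation returns a 1.5 kcal/mol barrier. The start is one located arrangement of the partners, in one conformer, which need not be the lowest.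

The blind guess of 6.0 kcal/mol for the barrier proved 4.5 kcal/mol too high.

Where does the step finish? Here we have a -27.0 kcal/mol reaction energy, between the path's two minima. The potential aims to copy ωB97M-V/def2-TZVPD.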